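Which bonds have to be made and broken, atom by atom, in `C[c:7]1[n:10][cH:6][cH:3][n:8][n:2]1.CS(=O)(=O)/[CH:1]=[CH:4]/C>>CS(=O)(=O)[C@@H:1]1[C@@H:3]2[CH:6]=[N:10][C@@:7](C)([N:2]=[N:8]2)[C@H:4]1C`?

As drawn, from left to right, this step is a Diels-Alder reaction of an azine with an alkene or allene.

What stands on the left side? Two molecules. One is a triazine, a six-membered ring of three nitrogen atoms and three carbon atoms that bears one methyl group. The other is an alkene, trans as drawn, with a methylsulfonyl group at one end and a methyl group at the other.

Which atoms join? Two bonds form: C7-C4 and C3-C1. No connection between atoms is lost.

What happens to the drawn double bonds? C4-C1 drops to a single bond. In the ring, C7-N2, N8-C3, C7-N10 and C6-C3 drop to single bonds, while N2-N8 rises to a double bond and N10-C6 rises to a double bond.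

What sits at the reacting atoms? C7 carries the methyl group of the ring and C3 a hydrogen. C1 carries the methylsulfonyl group and a hydrogen, C4 the methyl group of the alkene and a hydrogen.

What stands on the right side? One bicyclic molecule, `C[C@H:4]1[C@H:1](S(C)(=O)=O)[C@@H:3]2[CH:6]=[N:10][C@@:7]1(C)[N:2]=[N:8]2`. C7 and C3 are its bridgeheads, linked by three two-atom bridges: N2-N8, N10-C6 and C4-C1. C1, C3, C4 and C7 are stereocentres as drawn.

The geometries, the harmonic frequencies and the energies all come from one level, B3LYP-D3(BJ)/def2-SVP in the gas phase; for both reaction energies the reactant side's energy is taken off the product side's: a difference between the separate, relaxed molecules of the two sides; the class is one in which two molecules become one; free energies are for ideal gases at 298.15 K, each species at 1 atm.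

In electronic energy the reaction energy is -16.4 kcal/mol, in free energy 2.8 kcal/mol: this step's correction comes to +19.2 kcal/mol.

By itself the entropy term is +16.3 kcal/mol: of two molecules' translation and rotation only one molecule's is left in the product; the rest of the correction, +2.9 kcal/mol, is zero-point energy and thermal enthalpy.

For the 22,021 computed steps of whatever class in which two molecules become one, the largest with 28 non-hydrogen atoms, +18.1 kcal/mol is the median correction, and from +16.1 kcal/mol to +19.7 kcal/mol lie four in five; a step of an unknown class can go by this: add 18.1 kcal/mol to its electronic reaction energy, give or take 2.0 kcal/mol. That margin comes from the classes counted, most of them cycloadditions, and does not hold for every class: many steps that join two molecules add only about 15 kcal/mol.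

For the 586 steps counted in this class alone the correction has a median of +18.7 kcal/mol and spans +17.4 kcal/mol to +20.2 kcal/mol in four cases of five; the step told here stands inside that range.

On a further step of the class the estimate of the reaction energy in free energy is its electronic reaction energy plus 18.7 kcal/mol, give or take 1.5 kcal/mol, as far as that range reaches from the median; what the margin covers is the correction's spread, not the error of a reaction energy.

This step by the coarser rule: 1.7 kcal/mol, against 2.8 kcal/mol from the calculation, a gap of 1.1 kcal/mol, inside that rule's margin of 2.0 kcal/mol.

By the class's median, -16.4 kcal/mol plus 18.7 kcal/mol, the estimate for this step is 2.3 kcal/mol: a gap of 0.5 kcal/mol to the computed 2.8 kcal/mol, inside the class's margin of 1.5 kcal/mol; here the class's rule comes nearer.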